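How far along its path does the saddle point of this step lie, and where does that stand among steps of its kind: `[CH:7]#[N+:8][NH-:2].CC(C)N(C)[C:6]#[N:9]>>CC(C)N(C)[c:6]1[nH:2][n:8][cH:7][n:9]1`?

Two bonds have to be made here, C7-N9 and N2-C6, and the triple bonds C7-N8 and N9-C6 have to become ring bonds. The step drawn here, read from left to right, is a 1,3-dipolar cycloaddition of a nitrile imine to a nitrile.

Let us take the two molecules one at a time and read them as they are drawn. The nitrile imine `[CH:7]#[N+:8][NH-:2]` is a chain of three atoms: C7, N8 and N2. C7 carries one hydrogen and is joined to N8 by a triple bond. N8 stands in the middle of the chain, bears a formal positive charge and has no group of its own. N2 stands at the other end, bears a formal negative charge and carries one hydrogen.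

The nitrile `CC(C)N(C)[C:6]#[N:9]` brings two reacting atoms, C6 and N9, joined by a triple bond. N9 is the bare end of the cyano group. C6 bears an amino nitrogen, and that nitrogen carries a methyl group and an isopropyl group. This amino nitrogen has no label of its own, and it stands right next to the reacting carbon. These are all the groups at the reacting atoms: a hydrogen on C7, a hydrogen on N2, and the amino nitrogen on C6.

Now walk round the new connections. C7, at one end of the chain, meets N9, and C7-N9 forms. N2, at the other end, meets C6, and N2-C6 forms. At the saddle point the reacting atoms form a ring of five atoms: C7, N8, N2, C6 and N9.

Look next at the right-hand side. The product `CC(C)N(C)[c:6]1[nH:2][n:8][cH:7][n:9]1` has a closed ring of five members, two carbons and three nitrogens, and it is drawn with its charges cancelled away. Going round that ring, C6 is joined to N2, N2 to N8, N8 to C7, C7 to N9, and N9 back to C6. N2 keeps its hydrogen, C7 keeps its hydrogen, and C6 keeps the amino nitrogen with its methyl and isopropyl groups.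

How far a bond has come means the share that it has made of its change in Wiberg bond order between the path's two ends; energies are electronic, at B3LYP-D3(BJ)/def2-SVP, in the gas phase, counted from the complex of the two partners. The step has a barrier of 13.9 kcal/mol and a reaction energy of -75.8 kcal/mol. The saddle point has C7-N9 at 1.95 Å (bond order 0.37) and N2-C6 at 2.63 Å (bond order 0.11). At the saddle point the two forming bonds have come 18% of their way on the mean; its class, 47 steps computed alike, has a median of 17%, with eight of ten from 15% to 18%: this step lies at the upper edge of that span, within a point of its end. These steps split at their median reaction energy, -78.0 kcal/mol: the more downhill half has its saddle points at a median of 17%, the other half at 17%: within a point of each other: in this class the two halves do not part; this step is of the less downhill half. From class to class: of the 154 classes computed alike, the third whose median reaction energies are the most downhill (-108.0 kcal/mol to -35.0 kcal/mol) has its classes' saddle points at a median of 26%, the middle third 39%, the third at the uphill end (-10.0 kcal/mol to +38.3 kcal/mol) 51%; this step's class, at -78.0 kcal/mol, is of the first third; for related steps textbooks know this direction, the more downhill the earlier the saddle point, as the Hammond postulate. In this step's class the bonds have come within 2 points of the class's median in eight of ten or more of the steps: so much to allow for on a next step of the class.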